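How far has each bond travelled when this step reaches its saddle point? I start from the drawing: `FC[C:8](CF)=[O+:2][O-:4].Fc1cc(F)cc(C[OH:1])c1>>FC[C:8](CF)([O:2][OH:4])[O:1]Cc1cc(F)cc(F)c1`. As drawn, from left to right, this step is an addition of the O-H bond of a single water or alcohol molecule across a carbonyl oxide, computed in the gas phase. Partner A is `[O-:4][O+:2]=[C:8](CF)CF`, which bears O2, O4 and C8, and partner B is `[OH:1]Cc1cc(F)cc(F)c1`, which bears O1 and H1.

I read partner A atom by atom. C8 carries two fluoromethyl groups and a double bond to O2. O2 bears the formal plus charge and is joined to O4, which bears the formal minus charge. Partner B is next. O1 holds H1 and a methylene group, and that methylene stands on a ring with two fluorine atoms.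

Now the bookkeeping. C8-O1 forms. O4-H1 forms. O1-H1 breaks. C8-O2 drops to a single bond. H1 moves from O1 to O4, and O1 ends on C8.

Three questions stand open. How long are these bonds at the saddle point? Do they change in one go or in separate phases? Which partner gives charge, and what does the bending cost?

I take the geometry. The saddle point has C8-O1 at 2.02 Å and O4-H1 at 1.41 Å and O1-H1 at 1.10 Å at the transition state. O4-H1 at the transition state, 1.41 Å, is longer than O1-H1, 1.10 Å. I turn to the path. Along the path the bonds change in one stage, and along the path O4-H1 and O1-H1 change together.

Progress needs a scale, and I fix it now: charges are IAO charges and bond orders are Wiberg bond orders in the IAO basis, at B3LYP-D3(BJ)/def2-SVP. For the new carbon-oxygen bond, C8-O1 has covered 34% of the way to its product bond order at the transition state. For the hydrogen in transit, O4-H1 and O1-H1 are about equally far along at the transition state. What of the drawn double bond? I find a bond order of 1.36 for C8-O2 at the transition state. I place the whole step next. On average the three forming and breaking bonds stand at 27% of their change in bond order, and the saddle point is early.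

Which partner gives electrons? Partner B has given up 0.05 e of charge at the transition state, and partner A has taken up 0.05 e of charge at the transition state.

Now I need energies: unless something else is named, an energy here is an electronic energy at ωB97M-V/def2-TZVP on geometries from B3LYP-D3(BJ)/def2-SVP in the gas phase and a barrier is counted from the separated molecules. What does bending each partner into shape cost? The electronic distortion energy of partner B at B3LYP-D3(BJ)/def2-SVP in the gas phase, 10.1 kcal/mol, is smaller than that of partner A, 16.2 kcal/mol. The two distorted partners meet with an electronic interaction energy of -36.2 kcal/mol between the two distorted partners at the transition state at B3LYP-D3(BJ)/def2-SVP in the gas phase.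

How high is the step itself? The calculation gives a barrier of 10.5 kcal/mol at ωB97M-V/def2-TZVP//B3LYP-D3(BJ)/def2-SVP in the gas phase, in electronic energy, above the complex of the two partners. Next comes a barrier of -6.1 kcal/mol at ωB97M-V/def2-TZVP//B3LYP-D3(BJ)/def2-SVP in the gas phase, in electronic energy, above the separated molecules. Counted from the separated molecules this barrier is negative: the two first bind to a complex 16.6 kcal/mol below them, and the saddle point still lies below where they started.

Where does the step end? It closes with a reaction energy of -47.7 kcal/mol at ωB97M-V/def2-TZVP//B3LYP-D3(BJ)/def2-SVP in the gas phase, in electronic energy, between the separate, relaxed molecules of the two sides.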